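Question: in `[F:1][C:5][F:9].CC(C)(C1CCC1)[C:3]#[CH:4]>>CC(C)(C1CCC1)[C:3]1=[CH:4][C@@:5]1([F:1])[F:9]`, which bonds change between which labelled atoms, and what barrier belongs to the step? In the carbene, C5 carries two fluorine atoms, F1 and F9, and no other group. In the alkyne, C4 is the terminal carbon and bears one hydrogen. C3, its neighbour, bears the side chain: a carbon with two methyl groups and a cyclobutyl ring of four carbons. As drawn, from left to right, this step is an addition of a singlet carbene to an alkyne (a cyclopropene forms). Two bonds form, C5-C4 and C5-C3, and both end at C5. C3-C4, a triple bond in the alkyne, is a double bond in the product. The product holds a three-membered ring of C3, C4 and C5. C5 is the ring's one carbon outside the double bond, and in the product it has four bonds where the carbene has two. Barriers are heights above the separated molecules; the level is B3LYP-D3(BJ)/def2-SVP throughout, and the kind of energy is electronic; no structure was relaxed in a solvent model: each such model acts on the gas-phase geometries as they are. The barrier of this step is 5.5 kcal/mol in the gas phase, 6.3 kcal/mol in a conductor-like polarizable continuum model of toluene; that makes a shift of +0.8 kcal/mol. Looking at all 101 counted steps of this class, the shifts centre on a median of +0.7 kcal/mol, with eight of ten inside +0.5 kcal/mol to +1.0 kcal/mol; this step belongs to those counted and lies within that span. As for a further step of this class, its barrier in the gas phase plus 0.7 kcal/mol stands for the one in the conductor-like model of toluene, in most cases within 0.3 kcal/mol, the span's greatest distance from the median; the margin is on the shift alone, not on how true the continuum model is. This step's barrier by the rule is 5.5 kcal/mol plus 0.7 kcal/mol, which is 6.2 kcal/mol; in the conductor-like model of toluene the calculation finds 6.3 kcal/mol, and that leaves 0.1 kcal/mol, inside the margin; the barrier in the gas phase, left as it is, lies 0.8 kcal/mol from the value computed in the conductor-like model of toluene.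

How often such an estimate holds was counted on some computed cases of the class; for further cases it may hold less often.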